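The forecaster could see the structures and the bonds that change, and every computed number stayed hidden from it. The drawing it worked from is this: `COC[C:8](c1ccco1)=[O+:3][BH-:4](C)C>>COC[C@@H:8](c1ccco1)[O:3][B:4](C)C`. As drawn, from left to right, this step is a hydride shift from boron to carbon in the Lewis adduct of a borane and a carbonyl compound.

On the left, O3 is double-bonded to C8 and also carries the boron, with a positive charge drawn on O3 and a negative one on B4. C8 bears the furan ring and the methoxymethyl group. B4 bears two methyl groups and H4. On the right the charges are gone, the former H4 sits on C8, and O3 still holds both C8 and B4. So B4-H4 breaks, H4-C8 forms, and C8-O3 drops to a single bond.

From the drawing alone, the forecaster reasoned that boron on O3 would make C8 strongly electrophilic. It expected anionic B4 to hold H4 loosely. The forecaster reasoned that the furan ring would take some of the edge off C8. It also expected the methoxymethyl group to keep C8 hungry for hydride, and the two methyl groups on boron should make H4 a little richer. On balance, C8 should remain a good acceptor and B4 a good donor. The forecaster judged that the step would run strongly downhill. The forecaster thought that the closed ring through B4, O3, C8 and H4 would be the main cost of the barrier. With so much energy to release and H4 already poised near C8, the transition state should come early. The breaking bond should be stretched only moderately past its normal length, and the forming bond should still be clearly longer than a finished one. The forecaster guessed one figure for the barrier and one for each of the two lengths.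

Now the calculation. Its saddle point has a single imaginary frequency of 241i cm-1, and the path has a single stage. Of the stretching of the two forming and breaking bonds in the imaginary mode, H4-C8 makes up 97%, and of the stretching of the two forming and breaking bonds in the imaginary mode, B4-H4 makes up 3%.

Next comes the height of the climb. The energies share one convention: what follows is electronic energy at ωB97M-V/def2-TZVP on geometries from B3LYP-D3(BJ)/def2-SVP in the gas phase wherever nothing else is named, with each barrier counted from the minimum at the reactant end of the path. For this hydride shift, the climb comes out as a 9.8 kcal/mol barrier in electronic energy above the minimum at the reactant end of the path at ωB97M-V/def2-TZVP//B3LYP-D3(BJ)/def2-SVP in the gas phase. The blind forecast of 13.0 kcal/mol for the barrier in electronic energy above the minimum at the reactant end of the path at ωB97M-V/def2-TZVP//B3LYP-D3(BJ)/def2-SVP in the gas phase was 3.2 kcal/mol too high. The finished step comes to a -42.1 kcal/mol reaction energy in electronic energy between the minima at the two ends of the path at ωB97M-V/def2-TZVP//B3LYP-D3(BJ)/def2-SVP in the gas phase.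

A chemist then wants to see the geometry of the hydride on its way across. H4 sits on boron with B4-H4 at 1.23 Å at the reactant end of the path, and the optimised saddle point then shows B4-H4 at 1.27 Å at the transition state. The forecast of 1.34 Å for B4-H4 was 0.07 Å too long, which counts as a hit. The new bond is the other length to look at, and the same structure has H4-C8 at 1.94 Å. The forecast of 1.48 Å for H4-C8 was 0.46 Å too short. The path finishes with H4-C8 at 1.11 Å at the product end of the path.

Lengths are one measure of the bonds, and bond orders are another. For these numbers, the charges are IAO charges and the bond orders are of Wiberg's kind, in the IAO basis, at B3LYP-D3(BJ)/def2-SVP. The structure at the top carries an H4-C8 bond order of 0.10 at the transition state and a B4-H4 bond order of 0.77. Around O3, the same structure has a C8-O3 bond order of 1.32 and a B4-O3 bond order of 0.56. For the two bonds that H4 shares out, H4-C8 stands at 11% of its change in bond order, and B4-H4 stands at 18% of its change in bond order. The two forming and breaking bonds have made 15% of their change in bond order on average. The blind forecast that the transition state would be early holds: the transition state is early.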